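Start with what sits on the reacting atoms. The two molecules are `C[CH:6]=[N+:7]=[N-:9]` and `C[C:2]#[C:5]C(F)(F)F`. In the first, C6 carries a methyl group and one hydrogen and is double-bonded to N7; N7 has the formal plus charge, and N9, at the end of the chain, has the formal minus charge and nothing else attached. In the second, a triple bond joins C2 and C5: C2 carries a methyl group, C5 a trifluoromethyl group. The two ends of the alkyne differ, so each end of the chain of C6, N7 and N9 can go to either of them.

That gives a fork: the same atoms in the ring, two pairings. Path 1 is drawn as `C[CH:6]=[N+:7]=[N-:9].C[C:2]#[C:5]C(F)(F)F>>C[C@H:6]1[N:7]=[N:9][C:5](C(F)(F)F)=[C:2]1C`: C6-C2 forms and N9-C5 forms. Path 2 is drawn as `C[CH:6]=[N+:7]=[N-:9].C[C:2]#[C:5]C(F)(F)F>>C[C@@H:6]1[N:7]=[N:9][C:2](C)=[C:5]1C(F)(F)F`: C6-C5 forms and N9-C2 forms. Each way two bonds form and a five-membered ring closes, holding C6, N7, N9 and both alkyne carbons. In each drawn product C6-N7 drops to a single bond, and the old triple bond is a double bond. The products differ in where the groups end up: in path 1 the carbon with the trifluoromethyl group is bonded to N9 and the carbon with the methyl group to C6, and in path 2 it is the reverse.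

Which pairing should have the lower barrier, judging from the drawings alone? The forecaster reasoned that the trifluoromethyl group would lower the empty orbital of the alkyne. It reasoned that the biggest coefficient of that orbital would sit on C2. The forecaster expected that C6 would be the nucleophilic end and bond to C2, and that N9 would close onto C5. It argued that the methyl group on C6 would have an easier approach to C2, while in path 2 it would have to come up against the trifluoromethyl group. The forecaster expected that path 1 would have the lower barrier, and it guessed a figure for the gap.

Unless something else is named, barriers are counted from the separated molecules and given in electronic energy, in the gas phase, at ωB97M-V/def2-TZVP//B3LYP-D3(BJ)/def2-SVP. Taking the ordering of the paths, the blind forecast that path 1 would have the lower barrier does not hold: the barrier in electronic energy above the separated molecules at ωB97M-V/def2-TZVP//B3LYP-D3(BJ)/def2-SVP in the gas phase on path 2, 9.7 kcal/mol, is lower than that on path 1, 12.4 kcal/mol. The blind forecast of 2.5 kcal/mol for the gap by which path 1 would lie below the other, both barriers taken in electronic energy above the separated molecules at ωB97M-V/def2-TZVP//B3LYP-D3(BJ)/def2-SVP in the gas phase, came out 5.2 kcal/mol too large.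

Now each path up to its saddle point, looking at the ring-forming bonds one pairing at a time. Bond orders are Wiberg bond orders in the IAO basis and charges are IAO charges, at B3LYP-D3(BJ)/def2-SVP. C6-C2 has made 28% of its change in bond order at the transition state of path 1, and N9-C5 has made 20% of its change in bond order. Over on the other pairing, C6-C5 has made 27% of its change in bond order at the transition state of path 2, and N9-C2 has made 21% of its change in bond order. The transition state is early in both paths.

Back to the barriers: the barrier in electronic energy above the separated molecules at ωB97M-V/def2-TZVP//B3LYP-D3(BJ)/def2-SVP in the gas phase of path 2 lies 2.7 kcal/mol below that of path 1, and path 2 is favoured over path 1, of the paths computed.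

What differs between the two transition states? Take the atoms of the diazo chain in turn. At the carbon end, the charge on C6 at the transition state of path 1, -0.13 e, and that at the transition state of path 2, -0.12 e, are about the same. At the nitrogen end, the charge on N9 at the transition state of path 2, -0.11 e, is more negative than that at the transition state of path 1, -0.08 e. Then the alkyne carbons, C2 and C5 in that order: path 1 has C2 with a charge of -0.02 e at the transition state of path 1 and C5 with a charge of -0.17 e. Path 2 has C2 with a charge of 0.00 e at the transition state of path 2 and C5 with a charge of -0.18 e.

As for the ring products themselves, the reaction energy in electronic energy between the separate, relaxed molecules of the two sides at ωB97M-V/def2-TZVP//B3LYP-D3(BJ)/def2-SVP in the gas phase on path 2, -62.4 kcal/mol, is lower than that on path 1, -60.2 kcal/mol. A second pair of barriers stands beside the ones above: the barrier in electronic energy above the separated molecules at B3LYP-D3(BJ)/def2-SVP in the gas phase on path 1, 9.8 kcal/mol, is higher than that on path 2, 6.1 kcal/mol.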